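Groups on and next to the reacting atoms, straight off the drawing: `Clc1cccc(-c2ccc[n:5]c2)c1.C[C:3](=[O:2])[O:6][OH:1]>>Clc1cccc(-c2ccc[n+:5]([O-:1])c2)c1.C[C:3]([OH:2])=[O:6]`.

The step drawn here, read from left to right, is an oxidation of a pyridine at nitrogen to its N-oxide by a peracid.

The first molecule is a pyridine ring carrying a chlorophenyl group. N5 is the ring nitrogen: it bears no substituent, and its two neighbours are ring carbons, each with a hydrogen on it. The aryl group stands on a ring carbon separated from N5 by one further ring carbon, and the chlorine stands meta to the bond joining the two rings. The second molecule is peracetic acid: C3 carries a methyl group, a double bond to O2 and a single bond to O6, and O6 continues to O1, which carries H1. Two bonds form and two break. N5-O1 forms and O1-O6 breaks, so O1 passes from O6 to N5. O1-H1 breaks and H1-O2 forms, so H1 passes from O1 to O2. On the acid side, C3-O2 drops to a single bond and O6-C3 rises to a double bond. In the oxidised ring N5 carries a formal positive charge, and O1, bonded to N5 alone, a formal negative charge. The other product is acetic acid, with O2 as its hydroxyl oxygen and O6 as its carbonyl oxygen.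

The level is B3LYP-D3(BJ)/def2-SVP throughout, and the kind of energy is electronic; the zero of every barrier is the separated molecules; no structure was relaxed in a solvent model: each such model acts on the gas-phase geometries as they are.

For this step the calculation gives a barrier of 7.9 kcal/mol in a conductor-like polarizable continuum model of acetonitrile and of 9.2 kcal/mol in the SMD (solvation model based on density) continuum model of acetonitrile, a shift of +1.3 kcal/mol with the change of model.

Across the 55 steps counted in this class, the median shift of the barrier is +1.4 kcal/mol; eight of ten lie between +0.9 kcal/mol and +1.7 kcal/mol; this step belongs to those counted and lies within that span.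

With a further step of the class in view, its barrier in the conductor-like model of acetonitrile plus 1.4 kcal/mol stands for the one in the SMD model of acetonitrile, the margin being 0.5 kcal/mol (so far does the span reach from its median); such a margin leaves each model's own error aside.

For the step at hand, 7.9 kcal/mol plus 1.4 kcal/mol gives 9.3 kcal/mol, while the SMD model of acetonitrile gives 9.2 kcal/mol, and that leaves 0.1 kcal/mol, inside the margin; without the 1.4 kcal/mol of the rule the gap is 1.3 kcal/mol.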